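Two bonds have to be made in `CC[N:4]=[N+:9]=[N-:6].Fc1cc(F)cc([C:8]#[CH:2])c1>>CC[n:4]1[n:9][n:6][c:8](-c2cc(F)cc(F)c2)[cH:2]1`, N4-C2 and N6-C8, and none is drawn as broken outright. The step drawn here, read from left to right, is a 1,3-dipolar cycloaddition of an azide to an alkyne. Let us walk round the board. N4 carries the ethyl group, N9 stands in the middle of the three nitrogens, and N6 is the terminal one. On the other partner, C8 carries the difluorophenyl ring and C2 carries the hydrogen. N4-N9 and N9-N6 are drawn double on the left and belong to the new ring on the right. C2-C8 is drawn triple on the left and belongs to that ring too. Reading round the product, N4, N9, N6, C8 and C2 close a ring of five atoms.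

We locate the saddle point, where these five reacting atoms form a ring, and the minima on both sides at B3LYP-D3(BJ)/def2-SVP. Every other level we look at today is a single point on those geometries. Two questions now stand on the board. How high is the barrier at each level? And how far does the number differ from one level to the next?

Unless something else is named, barriers are counted from the separated molecules and given in electronic energy, in the gas phase, at B3LYP-D3(BJ)/def2-SVP. We begin at the level of the geometries, where the calculation gives a barrier of 14.1 kcal/mol in electronic energy above the separated molecules at B3LYP-D3(BJ)/def2-SVP in the gas phase. For the whole step we write down a -77.0 kcal/mol reaction energy in electronic energy between the separate, relaxed molecules of the two sides at B3LYP-D3(BJ)/def2-SVP in the gas phase.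

Now we hold the basis set and change only the functional. On those geometries we now write down a barrier of 17.7 kcal/mol in electronic energy above the separated molecules at ωB97X-D/def2-SVP//B3LYP-D3(BJ)/def2-SVP in the gas phase. Beside it, for the whole step, we write a -84.2 kcal/mol reaction energy in electronic energy between the separate, relaxed molecules of the two sides at ωB97X-D/def2-SVP//B3LYP-D3(BJ)/def2-SVP in the gas phase. With B3LYP-D3(BJ)/def2-SVP as the reference, ωB97X-D/def2-SVP//B3LYP-D3(BJ)/def2-SVP gives a barrier, counted from the separated molecules, that is 3.6 kcal/mol higher, in electronic energy in the gas phase.

Then we keep that functional and move to the next basis set. On the same geometries we arrive at a barrier of 21.7 kcal/mol in electronic energy above the separated molecules at ωB97X-D/def2-TZVP//B3LYP-D3(BJ)/def2-SVP in the gas phase. The whole step now stands at a -75.9 kcal/mol reaction energy in electronic energy between the separate, relaxed molecules of the two sides at ωB97X-D/def2-TZVP//B3LYP-D3(BJ)/def2-SVP in the gas phase. With B3LYP-D3(BJ)/def2-SVP as the reference, ωB97X-D/def2-TZVP//B3LYP-D3(BJ)/def2-SVP gives a barrier, counted from the separated molecules, that is 7.6 kcal/mol higher, in electronic energy in the gas phase.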